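Start with what the forecaster could see, and what it could not. It had the structures, the bonds that change, the level and the medium in front of it, and it had no number from the calculation. You get the same view of the reaction now: `CC(=O)[N-:7][N+:6](C)=[CH2:3].C[C:5]#[C:1]c1ccco1>>CC(=O)[N:7]1[N:6](C)[CH2:3][C:5](C)=[C:1]1c1ccco1`. As drawn, from left to right, this step is a 1,3-dipolar cycloaddition of an azomethine imine to an alkyne. Partner A is `[CH2:3]=[N+:6](C)[N-:7]C(C)=O`, which bears C3, N6 and N7, and partner B is `C[C:5]#[C:1]c1ccco1`, which bears C1 and C5.

Take a pencil and read the drawing. Partner A carries an acetyl group on N7, a methyl group on N6 and a methylene end at C3. Partner B carries a methyl group on C5 and a furan ring on C1. Two new bonds form, C3-C5 and N7-C1. C3-N6 drops to a single bond, and the triple bond C5-C1 becomes a ring double bond. Walk round the new ring in the product and you meet N7, N6, C3, C5 and C1. The product as drawn holds a five-membered ring, and the furan ring stays on C1, right beside N7.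

What can you reason out from this alone? The forecaster reasoned that the acetyl group on N7 pulled electron density out of partner A, and that the methyl group and the furan ring pushed density into the triple bond of partner B. The forecaster thought C3 the most reactive end of partner A. It reasoned that the furan ring on C1 would spread out any positive or radical character there. So C3-C5 should be appreciably advanced at the transition state, while N7-C1 should lag well behind. The forecaster guessed a definite length for each of the two. Both forming bonds should still be long against their final values, and the alkyne should be hardly bent. The transition state should therefore lie on the early side. And how high should the barrier be? The forecaster argued that a stabilised dipole and an alkyne would hold the reaction back, and that the groups on both partners would improve the orbital match. It guessed one figure for the barrier above the complex of the two partners.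

Now put the pencil down and turn to the calculation. The saddle point has a single imaginary frequency of 327i cm-1, and the path has a single stage. What are the distances across the gap? The optimised structure has C3-C5 at 2.14 Å at the transition state. The forecast of 2.15 Å for C3-C5 proved 0.01 Å too long, which counts as a hit. And what of the other forming bond? The same structure has N7-C1 at 2.53 Å. The forecast of 2.55 Å for N7-C1 proved 0.02 Å too long, which counts as a hit. Where do these distances end? The ring in the product has C3-C5 at 1.51 Å at the product end of the path and N7-C1 at 1.42 Å.

You need a measure of bonding next. The bond orders are of Wiberg's kind, in the IAO basis and the charges are IAO charges, at B3LYP-D3(BJ)/def2-SVP. The bond order of C3-C5 at the transition state, 0.34, is larger than that of N7-C1, 0.17. Turn to the bonds drawn as multiple in the partners: the transition state has a bond order of 1.41 for C3-N6 at the transition state and a bond order of 2.39 for C5-C1. How far along is each new bond? C3-C5 has covered 34% of the way to its product bond order, and N7-C1 has covered 16% of the way to its product bond order. On average the two forming bonds stand at 25% of their change in bond order. The blind forecast that the transition state would be early holds: the transition state is early.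

What do the atoms do at the saddle point itself? Of the stretching of the two forming bonds in the imaginary mode, C3-C5 makes up 89%. Along the path C3-C5 changes before N7-C1.

That leaves the energies, and you should fix the convention before reading any of them. Here it is: the setting, unless another is named: electronic energy with zero-point energy, ωB97X-D/def2-TZVP//B3LYP-D3(BJ)/def2-SVP, the gas phase, with a barrier measured from the complex of the two partners. Over the step as a whole, the calculation arrives at a -52.0 kcal/mol reaction energy at ωB97X-D/def2-TZVP//B3LYP-D3(BJ)/def2-SVP in the gas phase, in electronic energy with zero-point energy, between the minima at the two ends of the path. What does a continuum medium do to the climb? The barrier, counted from the separated molecules, rises by 1.4 kcal/mol on the way from the gas phase into the SMD (solvation model based on density) continuum model of toluene, at B3LYP-D3(BJ)/def2-SVP, in electronic energy. Try a second medium: the barrier, counted from the separated molecules, rises by 1.7 kcal/mol on the way from the gas phase into the SMD (solvation model based on density) continuum model of acetonitrile, at B3LYP-D3(BJ)/def2-SVP, in electronic energy. Back to the gas phase, then, and to the climb from the complex. Level after level on the same structures (the saddle point and the minima on both sides, from B3LYP-D3(BJ)/def2-SVP), the barrier in electronic energy with zero-point energy above the complex of the two partners in the gas phase reads 12.8 kcal/mol at B3LYP-D3(BJ)/def2-SVP, 12.0 kcal/mol at B3LYP-D3(BJ)/6-31G(d), 12.0 kcal/mol at PBE0-D3(BJ)/def2-TZVP, 15.0 kcal/mol at ωB97X-D/def2-SVP and 16.4 kcal/mol at ωB97X-D/def2-TZVP. The blind forecast of 19.0 kcal/mol for the barrier in electronic energy with zero-point energy above the complex of the two partners at ωB97X-D/def2-TZVP//B3LYP-D3(BJ)/def2-SVP in the gas phase proved 2.6 kcal/mol too high.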